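Which groups sit on or next to the reacting atoms in `C[N+:7]([C-:5](c1cccc(Cl)c1)[CH:1]=[CH2:8])=[CH2:3]>>C[N:7]1[C:5](c2cccc(Cl)c2)=[CH:1][CH2:8][CH2:3]1`?

In the reactant, N7 carries a methyl group and a formal positive charge, and it is double-bonded to C3, a methylene end. C5, bonded to N7, carries the formal negative charge and a chlorophenyl group with its chlorine meta to C5. C5 is also bonded to C1, which bears one hydrogen and is double-bonded to C8, the second methylene end.

The step drawn here, read from left to right, is a 1,5-electrocyclisation of a C-vinyl azomethine ylide.

Which bonds change between the labelled atoms? C3-C8 forms, joining the two methylene ends. C1-C8 drops to a single bond, C5-C1 rises to a double bond, and N7-C3 drops to a single bond.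

What does the product hold? N7, C5, C1, C8 and C3 make up its five-membered ring, and the methyl group on N7 and the chlorophenyl group on C5 stand outside that ring. Neither N7 nor C5 carries a formal charge as drawn.

The structures are the gas-phase ones throughout, and a solvent model is laid on them in single-point calculations; barriers are heights above the reactant at its lowest located minimum; every barrier here is an electronic energy at B3LYP-D3(BJ)/def2-SVP.

The barrier of this step is 10.9 kcal/mol in a conductor-like polarizable continuum model of acetonitrile, 10.4 kcal/mol in the SMD (solvation model based on density) continuum model of acetonitrile: the change of model shifts the barrier by -0.5 kcal/mol.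

Among the steps counted for the class, 169 in all, this change of model moves the barrier by -0.5 kcal/mol in the median; -0.6 kcal/mol to -0.3 kcal/mol covers eight of ten steps; this step, itself counted, lies within that span.

As for a further step of this class, take 0.5 kcal/mol off the value in the conductor-like model of acetonitrile, and the result estimates that step's barrier in the SMD model of acetonitrile; the margin on that is 0.2 kcal/mol, the farthest that the span runs from its median; the margin tells how well the one model's barrier can stand in for the other's, nothing on either model's accuracy.

Put to this step, the rule gives 10.9 kcal/mol less 0.5 kcal/mol, or 10.4 kcal/mol: to the tenth the barrier computed in the SMD model of acetonitrile; had nothing been taken off, 0.5 kcal/mol would lie between the two.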